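`C[C@@]1(CO)C[C@H:8]2[CH:9]=[N:6][C@@H:7]1[N:1]=[N:2]2>>C[C@@]1(CO)C[CH:8]=[CH:9][N:6]=[CH:7]1.[N:2]#[N:1]`

`CC1(C)C[C@@H:8]2[CH:9]=[N:6][C@H:7]1[N:1]=[N:2]2>>CC1(C)C[CH:8]=[CH:9][N:6]=[CH:7]1.[N:2]#[N:1]`

The two reactions shown share their class: either one, taken from left to right as drawn, is a retro-Diels-Alder loss of dinitrogen from the bridged adduct of an azine and an alkene or allene.

Note to self, same core in both reactions: a bridged bicycle with bridgeheads C7 and C8, linked by three two-atom bridges. One bridge is N1 and N2, one is N6 and C9, and the third is a quaternary carbon plus a methylene carbon, with the quaternary carbon bonded to C7 and the methylene carbon bonded to C8. That bicycle is the entire left-hand side. The right-hand side has two molecules: dinitrogen, made of N1 and N2, and a six-membered ring holding C7, N6, C9, C8 and the two unlabelled ring carbons. C8-N2 and N1-C7 are lost. N2-N1 rises to a triple bond. C8-C9 and C7-N6 each rise to a double bond, and N6-C9 drops to a single bond. Now the one changed group. It stands on the quaternary carbon: a hydroxymethyl group in the hydroxymethyl member, a methyl group in the methyl member. On each side of either reaction, that carbon is an unlabelled neighbour of C7 and is separated from C8 by the methylene carbon, which puts the group next to an atom whose bonds change, and on none of those atoms itself.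

Structures are not part of the comparison: reactants and products are the gas-phase ones in both media; both reaction energies are defined alike: the difference between the separate, relaxed molecules of the two sides, with the left-hand side subtracted; lower means more negative or less positive, and a lower member is named only where the two differ by more than 1.0 kcal/mol; only the medium changes; the reaction energies stay electronic and at B3LYP-D3(BJ)/def2-SVP.

For the reaction energy in the gas phase the calculation returns -28.2 kcal/mol for the hydroxymethyl member and -30.3 kcal/mol for the methyl member; the two differ by 2.1 kcal/mol, with the methyl member the lower.

In a conductor-like polarizable continuum model of acetonitrile the hydroxymethyl member shows a reaction energy of -27.1 kcal/mol, the methyl member one of -27.6 kcal/mol: a difference of 0.5 kcal/mol, too close to call.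

The difference, the methyl member's reaction energy less the hydroxymethyl member's, is itself a reaction energy: that of a formal exchange, the methyl member's reaction run forwards and the hydroxymethyl member's run backwards.

From the gas phase to the conductor-like model of acetonitrile, +1.1 kcal/mol is the shift of the hydroxymethyl member's reaction energy and +2.7 kcal/mol that of the methyl member's; that takes the difference from -2.1 kcal/mol to -0.5 kcal/mol: a change of 1.6 kcal/mol.

Within the class (416 counted pairs from 385 reactions), the median shift of a reaction energy is 2.4 kcal/mol in size, the median change of a difference 0.3 kcal/mol; eight in ten differences change by 0.7 kcal/mol or less; 191 pairs can be ranked in the gas phase, and in the conductor-like model of acetonitrile the ranking is unchanged in 157, reversed in none and lost, as too close, in 34; this pair is one of the pairs counted for the class.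

On a further pair from this class, carry the difference in the gas phase over unchanged; eight times out of ten the difference in the conductor-like model of acetonitrile lies within 0.7 kcal/mol of that; of the 191 ranked pairs the ranking survives in 157; single reaction energies are shifted at least twice as much, 2.4 kcal/mol against 0.3 kcal/mol in the median; the accuracy of the continuum model is not what these counts test.

Carried over unchanged, this pair's difference would be off by 1.6 kcal/mol, outside the 0.7 kcal/mol allowed; and a ranking is possible in the gas phase (the methyl member lower) but not in the conductor-like model of acetonitrile.

How often such an estimate holds was counted on some computed cases of the class; for further cases it may hold less often.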